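I plan around what sits on the reacting atoms, so I start there. In `COC(=O)[CH:3]=[N+:2]=[N-:6]` the carbon C3 carries one hydrogen and a methyl ester group, and it is bound to N2, with N6 at the end of the chain. In `COC(OC)[C:8]#[C:7]C` the triple bond runs between C7, which carries a methyl group, and C8, which carries a carbon with two methoxy groups and one hydrogen. The drawn product is `COC(=O)[C@@H:3]1[N:2]=[N:6][C:8](C(OC)OC)=[C:7]1C`, with a ring of five atoms: C3, N2, N6, C8 and C7. The ester group stays on C3, the methyl group stays on C7, and the carbon with the two methoxy groups stays on C8.

As drawn, from left to right, this step is a 1,3-dipolar cycloaddition of a diazo compound to an alkyne. Two bonds form, C3-C7 and N6-C8. C3-N2 drops to a single bond, and C7-C8 goes from a triple bond to a double bond.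

How high is the barrier for this pair of molecules, and how much does that figure differ from level to level? Any barrier I quote for this step has to come with its level attached, and I want to see what that label is worth here.

The saddle point and the minima on both sides were optimised at B3LYP-D3(BJ)/def2-SVP. At the saddle point the reacting atoms form a ring of five atoms, and the carbonyl group on C3 is s-trans. Every other level here is a single point on those geometries. The level is B3LYP-D3(BJ)/def2-SVP in the gas phase, the energies are given in electronic energy and a barrier is counted from the separated molecules, unless something else is named. From the optimisation itself comes a 15.3 kcal/mol barrier at B3LYP-D3(BJ)/def2-SVP in the gas phase, in electronic energy, above the separated molecules.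

Three single points come next. The first of them gives an 18.7 kcal/mol barrier at B3LYP-D3(BJ)/def2-TZVP//B3LYP-D3(BJ)/def2-SVP in the gas phase, in electronic energy, above the separated molecules. The second brings a 22.5 kcal/mol barrier at ωB97X-D/def2-TZVP//B3LYP-D3(BJ)/def2-SVP in the gas phase, in electronic energy, above the separated molecules. The third brings a 19.5 kcal/mol barrier at M06-2X/6-311+G(d,p)//B3LYP-D3(BJ)/def2-SVP in the gas phase, in electronic energy, above the separated molecules.

Then the other end of the path: where does the ring product stand against the two starting molecules? From the optimisation comes a reaction energy of -47.3 kcal/mol at B3LYP-D3(BJ)/def2-SVP in the gas phase, in electronic energy, between the separate, relaxed molecules of the two sides. The first single point brings a reaction energy of -40.8 kcal/mol at B3LYP-D3(BJ)/def2-TZVP//B3LYP-D3(BJ)/def2-SVP in the gas phase, in electronic energy, between the separate, relaxed molecules of the two sides. The second brings a reaction energy of -47.1 kcal/mol at ωB97X-D/def2-TZVP//B3LYP-D3(BJ)/def2-SVP in the gas phase, in electronic energy, between the separate, relaxed molecules of the two sides. The third brings a reaction energy of -46.2 kcal/mol at M06-2X/6-311+G(d,p)//B3LYP-D3(BJ)/def2-SVP in the gas phase, in electronic energy, between the separate, relaxed molecules of the two sides.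

Back to the barrier, with each single point now set against the optimisation, in the same order as before. For the first, from B3LYP-D3(BJ)/def2-SVP to B3LYP-D3(BJ)/def2-TZVP//B3LYP-D3(BJ)/def2-SVP the barrier, counted from the separated molecules, rises by 3.4 kcal/mol; both barriers are in electronic energy in the gas phase. For the second, from B3LYP-D3(BJ)/def2-SVP to ωB97X-D/def2-TZVP//B3LYP-D3(BJ)/def2-SVP the barrier, counted from the separated molecules, rises by 7.2 kcal/mol; both barriers are in electronic energy in the gas phase. For the third, from B3LYP-D3(BJ)/def2-SVP to M06-2X/6-311+G(d,p)//B3LYP-D3(BJ)/def2-SVP the barrier, counted from the separated molecules, rises by 4.2 kcal/mol; both barriers are in electronic energy in the gas phase.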